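How does this step rearrange its bonds, and how far does its barrier move between two kinds of calculation on the same geometries?

Let us begin with the groups on the reactant, `C[C:3](=O)[CH:8](O)[CH2:5][CH:6](C)C`, a hydroxy ketone with an open chain. C3 is the carbonyl carbon: it carries the carbonyl oxygen and a methyl group, and its third bond goes to C8. C8 carries a hydroxyl group and one hydrogen, and it stands between C3 and C5. C5 is a methylene group that links C8 to C6. C6, at the branched end of the chain, carries two methyl groups and one hydrogen. The step as drawn is `C[C:3](=O)[CH:8](O)[CH2:5][CH:6](C)C>>O[CH:8]=[CH2:5].C[C:3](=O)[CH:6](C)C`. A class means here the same pattern of bonds that form, break or change their order, between the same elements; its members are steps of two public data sets, computed anew.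

Here one molecule gives two, and all four reacting atoms are carbon. The C8-C3 bond breaks, and the C6-C5 bond breaks in the same step. The C6-C3 bond forms, and the C8-C5 bond rises to a double bond. At the saddle point C3, C8, C5 and C6 form a ring of four atoms. No hydrogen changes its carbon, the hydroxyl group stays on C8, and the carbonyl group stays on C3. New in the products are the ketone `C[C:3](=O)[CH:6](C)C`, where C3 now bears C6 with its two methyl groups, and the enol `[CH2:5]=[CH:8]O`, where C8 bears the hydroxyl group and a double bond to the methylene end C5.

Geometries from B3LYP-D3(BJ)/def2-SVP; on them electronic energies in the gas phase, barriers from the minimum at the reactant end of the path. From B3LYP/def2-SVP to B3LYP-D3(BJ)/def2-SVP this step's barrier goes from 94.6 kcal/mol to 93.2 kcal/mol: by -1.4 kcal/mol. Over 413 steps of the class, computed alike, that change has a median of -0.5 kcal/mol; its middle eight tenths run from -1.3 kcal/mol to +0.1 kcal/mol: this step lies under the lower end of that span. Between B3LYP/def2-SVP and B3LYP-D3(BJ)/def2-SVP the class's median move is small, -0.5 kcal/mol: on a next step of this class computed alike it is the allowance that counts: 0.8 kcal/mol around the barrier at B3LYP/def2-SVP with the median added, as in eight of ten or more of these steps. For this step the sum did not come within the allowance: 94.1 kcal/mol, 0.9 kcal/mol from its barrier at B3LYP-D3(BJ)/def2-SVP; without the median added the miss is 1.4 kcal/mol; this step is one of the 413 steps counted.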